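`[CH:3]#[N+:6][NH-:5].COC(=O)O[CH:8]=[CH2:1]`

What happens to the atoms in this step, and what should I keep in mind when I read a reaction energy for it?

Let us take it slowly, starting with the ring of five atoms in which the bonds change, C3, N6, N5, C8 and C1, as they stand in the drawn reaction: `[CH:3]#[N+:6][NH-:5].COC(=O)O[CH:8]=[CH2:1]>>COC(=O)O[C@@H:8]1[NH:5][N:6]=[CH:3][CH2:1]1`.

As drawn, from left to right, this step is a 1,3-dipolar cycloaddition of a nitrile imine to an alkene.

On the left stand two molecules. The first, `[CH:3]#[N+:6][NH-:5]`, is a chain of three atoms, C3, N6 and N5, with a triple bond between C3 and N6, a formal positive charge on N6 and a formal negative charge on N5. C3 and N5 each carry one hydrogen and no other substituent. The second, `[CH2:1]=[CH:8]OC(=O)OC`, is vinyl methyl carbonate: its double bond joins C1, a methylene end, to C8, and C8 bears the methyl carbonate group through an oxygen atom.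

On the right stands one molecule, `COC(=O)O[C@H:8]1[CH2:1][CH:3]=[N:6][NH:5]1`, a pyrazoline. Two bonds form: C3-C1 joins the carbon end of the chain to the methylene end of the alkene, and N5-C8 joins the nitrogen end of the chain to the carbon that bears the carbonate. C1-C8 drops to a single bond. C3-N6 is drawn as a double bond in the product, and the formal charges on N6 and N5 are gone. In the product, C8 is drawn as a stereocentre.

A reaction energy here is the product side's energy less the reactant side's, taken between the separate, relaxed molecules of the two sides; the geometries, the harmonic frequencies and the energies all come from one level, B3LYP-D3(BJ)/def2-SVP in the gas phase; in this class two molecules become one; free energies are for ideal gases at 298.15 K, each species at 1 atm.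

In electronic energy the reaction energy is -68.8 kcal/mol, in free energy -49.9 kcal/mol: this step's correction comes to +18.9 kcal/mol.

+14.4 kcal/mol is the entropy term by itself: two freely moving molecules have become one, which trades translation and rotation for vibration; zero-point energy and thermal enthalpy make up the other +4.5 kcal/mol of the correction.

Taking every class together, over 22,021 computed steps in which two molecules become one, none larger than 28 non-hydrogen atoms, +18.1 kcal/mol is the median correction, and from +16.1 kcal/mol to +19.7 kcal/mol lie four in five; where no class is known, add 18.1 kcal/mol to the electronic reaction energy and keep a margin of 2.0 kcal/mol. The margin is too narrow for some kinds of joining, though, whose correction is only about 15 kcal/mol.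

+19.0 kcal/mol is the median correction of 324 counted steps of this one class; four in five of them lie from +18.1 kcal/mol to +20.4 kcal/mol; this step's own correction lies inside that range.

The reaction energy in free energy of a further step of this class is estimated by its electronic reaction energy plus 19.0 kcal/mol, the margin being 1.4 kcal/mol, that range's farthest reach from its median; both margins are on the correction between the two kinds of energy, neither on the level's own error.

On this step the coarser rule gives -50.7 kcal/mol against -49.9 kcal/mol computed: 0.8 kcal/mol apart, inside the coarser rule's margin of 2.0 kcal/mol.

The class's rule yields -68.8 kcal/mol plus 19.0 kcal/mol, that is -49.8 kcal/mol, and leaves 0.1 kcal/mol to the computed -49.9 kcal/mol: inside the class's margin of 1.4 kcal/mol; the nearer estimate is the class's.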